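`CC(C)C[C@@:10](C)([C:1](=[O:3])[O-:9])[N+:5](=[O:6])[O-:4]`

Start with what sits around C10. This carbon is quaternary: it bears a methyl group, an isobutyl group, a nitro group through N5 and a carboxylate through C1. The carboxylate carbon C1 carries O3 and O9, and the drawing puts the negative charge on O9. The nitrogen N5 carries O4 and O6 and a formal positive charge, with a negative charge drawn on O4. So the carboxylate and the nitro group share one carbon.

The step as drawn is `CC(C)C[C@@:10](C)([C:1](=[O:3])[O-:9])[N+:5](=[O:6])[O-:4]>>CC(C)C/[C:10](C)=[N+:5](\[O-:6])[O-:4].[C:1](=[O:3])=[O:9]`. As drawn, from left to right, this step is a loss of carbon dioxide from a nitroacetate anion.

Reading the two sides against each other, one bond breaks, C1-C10. O9-C1 rises to a double bond, so C1 leaves as carbon dioxide. C10-N5 rises to a double bond and N5-O6 drops to a single bond, so the product has negative charges drawn on both O4 and O6. No proton moves.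

From these structures one would expect the electron pair of the broken bond to stay on C10 and pass into the nitro group. The forecaster reasoned that the nitro group would spread the charge over O4 and O6, which should stabilise the transition state. It expected C10 to flatten to a trigonal centre, and it reasoned that this would help both the barrier and the reaction energy. It judged the alkyl groups on C10 to be a small counterweight. The forecaster thought the carbon-carbon bond had to stretch considerably before the nitro group took the charge, so a barrier should remain. It thought that barrier would sit below those of neutral fragmentations. The forecaster judged carbon dioxide to be a very stable product and the product anion a good charge sink, and it expected the step to run downhill. It thought the broken carbon-carbon bond would take back some of that gain.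

Now for what the calculation holds. Unless the sentence names something else, read every energy as electronic energy at ωB97M-V/def2-TZVP on geometries from B3LYP-D3(BJ)/ma-def2-SVP (with p functions on hydrogen) in a conductor-like polarizable continuum model of water and every barrier as measured from the reactant at its lowest located minimum; the geometries were optimised in that medium too. The saddle point stands at a barrier of 18.6 kcal/mol in electronic energy above the reactant at its lowest located minimum at ωB97M-V/def2-TZVP//B3LYP-D3(BJ)/ma-def2-SVP (with p functions on hydrogen) in a conductor-like polarizable continuum model of water. On the height of this saddle point: the blind forecast of 20.0 kcal/mol for the barrier in electronic energy above the reactant at its lowest located minimum at ωB97M-V/def2-TZVP//B3LYP-D3(BJ)/ma-def2-SVP (with p functions on hydrogen) in a conductor-like polarizable continuum model of water was 1.4 kcal/mol too high, which counts as a hit.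

That bare electronic figure is only the first way of quoting the same saddle point. Zero-point energy is the vibrational energy that a molecule keeps even at absolute zero. With that term included, the step shows a barrier of 16.5 kcal/mol in electronic energy with zero-point energy above the reactant at its lowest located minimum at ωB97M-V/def2-TZVP//B3LYP-D3(BJ)/ma-def2-SVP (with p functions on hydrogen) in a conductor-like polarizable continuum model of water. Enthalpy comes next, with a barrier of 16.9 kcal/mol in enthalpy above the reactant at its lowest located minimum at ωB97M-V/def2-TZVP//B3LYP-D3(BJ)/ma-def2-SVP (with p functions on hydrogen) in a conductor-like polarizable continuum model of water. For a chemist planning around free energy, the calculation has a barrier of 15.6 kcal/mol in free energy (harmonic, 1 atm) above the reactant at its lowest located minimum at ωB97M-V/def2-TZVP//B3LYP-D3(BJ)/ma-def2-SVP (with p functions on hydrogen) in a conductor-like polarizable continuum model of water. Going from electronic energy to free energy (harmonic, 1 atm) at B3LYP-D3(BJ)/ma-def2-SVP (with p functions on hydrogen) in a conductor-like polarizable continuum model of water lowers the barrier, counted from the reactant at its lowest located minimum, by 3.0 kcal/mol. A change of standard state brings a barrier of 15.6 kcal/mol in free energy (harmonic, 1 M) above the reactant at its lowest located minimum at ωB97M-V/def2-TZVP//B3LYP-D3(BJ)/ma-def2-SVP (with p functions on hydrogen) in a conductor-like polarizable continuum model of water. The treatment of the low modes then brings a barrier of 15.9 kcal/mol in free energy (low modes after Grimme, 1 atm) above the reactant at its lowest located minimum at ωB97M-V/def2-TZVP//B3LYP-D3(BJ)/ma-def2-SVP (with p functions on hydrogen) in a conductor-like polarizable continuum model of water. Both changes applied at once give a barrier of 15.9 kcal/mol in free energy (low modes after Grimme, 1 M) above the reactant at its lowest located minimum at ωB97M-V/def2-TZVP//B3LYP-D3(BJ)/ma-def2-SVP (with p functions on hydrogen) in a conductor-like polarizable continuum model of water.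

The count can also start elsewhere. Taken from the end of the path itself, the step has a barrier of 18.6 kcal/mol in electronic energy above the minimum at the reactant end of the path at ωB97M-V/def2-TZVP//B3LYP-D3(BJ)/ma-def2-SVP (with p functions on hydrogen) in a conductor-like polarizable continuum model of water.

Where does the step lead? The path ends with a reaction energy that comes to 11.5 kcal/mol in electronic energy between the minima at the two ends of the path at ωB97M-V/def2-TZVP//B3LYP-D3(BJ)/ma-def2-SVP (with p functions on hydrogen) in a conductor-like polarizable continuum model of water. The geometry method has a reaction energy that comes to 9.1 kcal/mol in electronic energy between the minima at the two ends of the path at B3LYP-D3(BJ)/ma-def2-SVP (with p functions on hydrogen) in a conductor-like polarizable continuum model of water. Full separation brings a reaction energy that comes to 14.7 kcal/mol in electronic energy between the separate, relaxed molecules of the two sides at ωB97M-V/def2-TZVP//B3LYP-D3(BJ)/ma-def2-SVP (with p functions on hydrogen) in a conductor-like polarizable continuum model of water. The blind forecast of -8.0 kcal/mol for the reaction energy in electronic energy between the separate, relaxed molecules of the two sides at ωB97M-V/def2-TZVP//B3LYP-D3(BJ)/ma-def2-SVP (with p functions on hydrogen) in a conductor-like polarizable continuum model of water was 22.7 kcal/mol too low.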